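`CC(=O)[N-:6]/[N+:7](C)=[N:3]/C.C=CC[CH:4]=[CH2:5]>>C=CC[C@@H:4]1[N:3](C)[N:7](C)[N:6](C(C)=O)[CH2:5]1`

`C/[N:3]=[N+:7](\C)[N-:6]C(=O)C(F)(F)F.C=CC[CH:4]=[CH2:5]>>C=CC[C@@H:4]1[N:3](C)[N:7](C)[N:6](C(=O)C(F)(F)F)[CH2:5]1`

The two reactions shown share their class: either one, taken from left to right as drawn, is a 1,3-dipolar cycloaddition of an azimine to an alkene.

One change separates the two reactions: N6 carries an acetyl group in the acetyl member and a trifluoroacetyl group in the trifluoroacetyl member, with three fluorines in place of the three hydrogens on the carbon next to the carbonyl. The left-hand side of each member holds two molecules. One is the azimine, a chain of N3, N7 and N6 with a double bond N3-N7, a methyl group on each of N3 and N7, a formal plus charge on N7 and a formal minus charge on N6. The other is the five-carbon diene; its terminal double bond C4-C5 is the one concerned, with the allyl group on C4 and C5 as a methylene end. The right-hand side of each member is one molecule with a five-membered ring of three nitrogens and two carbons. Its ring atoms in sequence are N3, N7, N6, C5 and C4, closing back on N3. In both members the new bonds are N3-C4 and N6-C5. N3-N7 drops to a single bond, C4-C5 drops to a single bond, and the formal charges on N7 and N6 are gone. The changed group sits directly on N6, an atom with a new bond, on both sides: its carbonyl carbon is bonded to N6, and the methyl or trifluoromethyl carbon lies one bond beyond that carbonyl carbon.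

What is compared throughout is the electronic reaction energy in the gas phase; structures are not part of the comparison: reactants and products are those optimised at B3LYP-D3(BJ)/def2-SVP for both levels; either member's reaction energy is a difference between the separate, relaxed molecules of the two sides: right-hand side less left-hand side; lower means further towards the negative; at 1.0 kcal/mol or less apart, two reaction energies are too close to call.

The acetyl member has a reaction energy of -35.4 kcal/mol at B3LYP/def2-SVP, the trifluoroacetyl member one of -36.6 kcal/mol, so that the trifluoroacetyl member lies 1.2 kcal/mol lower.

At B3LYP-D3(BJ)/def2-SVP the acetyl member shows a reaction energy of -44.7 kcal/mol, the trifluoroacetyl member one of -45.6 kcal/mol; neither is named as the lower, since 0.9 kcal/mol is too close to call.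

The difference, the trifluoroacetyl member's reaction energy less the acetyl member's, is itself a reaction energy: that of a formal exchange, the trifluoroacetyl member's reaction run forwards and the acetyl member's run backwards.

The step from B3LYP/def2-SVP to B3LYP-D3(BJ)/def2-SVP changes the reaction energy of the acetyl member by -9.3 kcal/mol and that of the trifluoroacetyl member by -9.0 kcal/mol; the difference reads -1.2 kcal/mol at B3LYP/def2-SVP and -0.9 kcal/mol at B3LYP-D3(BJ)/def2-SVP and so changes by 0.3 kcal/mol.

From 214 reactions of this class 289 pairs were formed and counted: a pair's difference changes by a median of 0.5 kcal/mol, against 9.4 kcal/mol for a reaction energy alone, both as sizes; in eight pairs out of ten the change is 1.1 kcal/mol or less; 217 pairs can be ranked at B3LYP/def2-SVP, and at B3LYP-D3(BJ)/def2-SVP the ranking is unchanged in 202, reversed in none and lost, as too close, in 15; that count includes this pair.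

Given a further pair from this class, the difference at B3LYP/def2-SVP serves as the estimate at B3LYP-D3(BJ)/def2-SVP, to within 1.1 kcal/mol eight times out of ten; the ranking is kept in 202 of 217 ranked pairs; for a single reaction energy the median shift is 9.4 kcal/mol, two times the difference's 0.5 kcal/mol or more; the accuracy of either level is not what these counts test.

For this pair the rule is off by 0.3 kcal/mol, a miss within the 1.1 kcal/mol that covers eight pairs in ten; the ranking that can be given at B3LYP/def2-SVP, with the trifluoroacetyl member lower, is too close to call at B3LYP-D3(BJ)/def2-SVP.

How often such an estimate holds was counted on some computed cases of the class; for further cases it may hold less often.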